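`C[CH:5](C)[C@:6](C)(N)[CH2:4][OH:7]`

C6 bears a methyl group and an amino group, C5 is the branching carbon of an isopropyl group, and C4 is a methylene carbon that holds the hydroxyl oxygen O7: `C[CH:5](C)[C@:6](C)(N)[CH2:4][OH:7]>>C[CH:5](C)[CH2:4][C@:6](C)(N)[OH:7]`. The steps of one class all share one pattern of changing bonds between the same elements; in this step a carbon-carbon bond forms, a carbon-oxygen bond forms, a carbon-carbon bond breaks and a carbon-oxygen bond breaks; the members are steps that start from one molecule, taken from two public data sets and computed anew. Membership goes by the changing bonds and by which of them share an atom, not by what else the molecule bears; the largest member has 10 non-hydrogen atoms. The reactant is a primary alcohol with an amine on the neighbouring carbon, and C6, the stereocentre as drawn, is joined to four different groups and has no hydrogen on it. C5 carries two methyl groups and one hydrogen, and O7 carries one hydrogen. The whole step takes place inside this one molecule, with no second partner and no formal charge on either side. Four bonds change: C6-C5 breaks and C4-O7 breaks, and C5-C4 forms and C6-O7 forms. At the saddle point the reacting atoms C4, C5, C6 and O7 form a ring of four atoms. The product, an isomer of the reactant, carries the isopropyl group on C4 through the new C5-C4 bond, and C6 now bears O7 as a hydroxyl group beside the amino group, so one carbon holds both nitrogen and oxygen. The geometries come from B3LYP-D3(BJ)/def2-SVP; the barriers, electronic energies in the gas phase, count from the minimum at the reactant end of the path. +0.5 kcal/mol: by so much this step's barrier moves from B3LYP/def2-SVP, 90.1 kcal/mol, to B3LYP-D3(BJ)/def2-SVP, 90.6 kcal/mol. The 95 steps of its class computed alike show -0.6 kcal/mol in the median for that change, eight of ten between -1.2 kcal/mol and 0.0 kcal/mol: this step lies over the upper end of that span. The barrier at B3LYP-D3(BJ)/def2-SVP of a next step computed alike is estimated by its barrier at B3LYP/def2-SVP with the class's median added, give or take 0.6 kcal/mol: of the steps counted, eight of ten or more bear that out. If nothing is added, this step's barrier at B3LYP/def2-SVP is 0.5 kcal/mol off the one at B3LYP-D3(BJ)/def2-SVP; with the median added the sum reads 89.5 kcal/mol and misses by 1.1 kcal/mol: outside the allowance; for this one step adding the median widens the miss. The 95 steps counted include this step.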